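The bonds to make and break in `COC(=O)[C:5]1=[CH:1][C@H:3]2[C@@H](Br)[C@@H](C)[C@@H:7]1[O:8][C:6]2=O>>COC(=O)[C:5]1=[CH:7][C@H](C)[C@H](Br)[CH:3]=[CH:1]1.O=[C:6]=[O:8]` are these: C3-C6 and C7-O8 break, and no bond forms between atoms that start apart. The starting material holds a ring of six carbon atoms. Around that ring run C5, C1, C3, a carbon bearing bromine, a carbon bearing a methyl group, and C7, with a double bond between C5 and C1. C5 carries a methyl ester group, and C1, C3 and C7 each carry one hydrogen. A link of two atoms crosses the ring from C3 to C7 and closes a cyclic ester: C3 is joined to the carbonyl carbon C6, C6 to O8, and O8 to C7. C6 leaves with O8 and its carbonyl oxygen as carbon dioxide, and O8-C6 rises to a double bond. In the carbon ring, C3-C1 rises to a double bond, C5-C7 rises to a double bond, and C1-C5 drops to a single bond. The new hydrocarbon ring has two double bonds, and C3 and C7 now bear a hydrogen and their ring neighbours, with the cyclic ester link gone from both. 30 reactions that we have computed ourselves make up a card (a summary in numbers, counted over reactions of one class) of this reaction's class: each is, as drawn, a retro-Diels-Alder loss of carbon dioxide from the bicyclic adduct of a 2-pyrone and an alkene; these reactions all start from the adduct of 2-pyrone, methyl 2-pyrone-3-carboxylate or methyl 2-pyrone-5-carboxylate, and an alkene that bears two or three groups on its double bond. A barrier counts from the minimum at the reactant end of the path; all energies are electronic, at ωB97M-V/def2-TZVP//B3LYP-D3(BJ)/def2-SVP in the gas phase. On the card the middle eight tenths of the barriers run from 37.2 kcal/mol to 40.1 kcal/mol, around a median of 38.5 kcal/mol. For a member left out, the estimate by the others' median lies 1.2 kcal/mol from its calculated barrier on the mean; it comes within two kcal/mol for 93% of the members. For this reaction the estimate, the median of the other members, is 38.5 kcal/mol. This reaction's own calculation finds a barrier of 38.4 kcal/mol. This barrier lies inside the span in which eight of ten of the card's barriers lie. The estimate came out 0.1 kcal/mol too high, a miss smaller than the card's mean error of 1.2 kcal/mol. At the saddle point, C3-C6: between 1.77 Å and 1.85 Å in eight of ten of the card's reactions, 1.81 Å by the card's estimate, 1.83 Å in the calculation; C7-O8: between 2.11 Å and 2.23 Å in eight of ten of the card's reactions, 2.17 Å by the card's estimate, 2.15 Å in the calculation.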